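Which bonds have to be made and broken in `CC(=O)/[CH:8]=[N+:4](\C)[CH2-:3].FC(F)(F)[CH:9]=[CH2:5]>>CC(=O)[C@@H:8]1[N:4](C)[CH2:3][C@H:9](C(F)(F)F)[CH2:5]1`?

The step drawn here, read from left to right, is a 1,3-dipolar cycloaddition of an azomethine ylide to an alkene.

Two new bonds are needed, C8-C5 and C3-C9. Each joins an end of the ylide to an end of the alkene. No bond breaks outright in the structures as drawn, and C5-C9 and C8-N4 each drop to a single bond.

What does the ylide carry at its reacting atoms? Its core is the chain of C8, N4 and C3. C8 bears an acetyl group and one hydrogen, and its double bond runs to N4. N4 bears a methyl group and the formal positive charge. C3 is a methylene end with the formal negative charge.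

What does the alkene carry? It has two carbons. C5 is an unsubstituted methylene end, and C9 bears one hydrogen and a trifluoromethyl group.

Which end meets which? C8, the acetyl-bearing end of the ylide, bonds to the methylene end C5 of the alkene. C3, the methylene end of the ylide, bonds to C9, the carbon with the trifluoromethyl group.

What is new in the product? It has a five-membered ring of one nitrogen and four carbons, closed through C8, N4, C3, C9 and C5, and it carries no formal charge. C8 and C9 are now stereocentres, the one with its acetyl group and the other with its trifluoromethyl group. N4 is a ring nitrogen that keeps its methyl group.

Gas phase, electronic energies, barriers from the complex of the two partners; the geometries come from B3LYP-D3(BJ)/def2-SVP. At B3LYP-D3(BJ)/def2-SVP the saddle point lies 4.7 kcal/mol below the separated molecules and above the complex to which they first bind, 8.0 kcal/mol below them: the barriers here count from that complex. Keep basis-set superposition in mind: with a double-zeta basis, partners that sit close use each other's basis functions, so the complex and the saddle point both come out a few kcal/mol too low relative to the separated molecules.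

This step's barrier reads 3.3 kcal/mol at B3LYP-D3(BJ)/def2-SVP and 5.4 kcal/mol at B3LYP-D3(BJ)/def2-TZVP, a move by +2.1 kcal/mol. In its class, 308 steps computed alike, the same change comes to +1.4 kcal/mol in the median and to between +0.8 kcal/mol and +1.9 kcal/mol in eight of ten: this step lies over the upper end of that span. For a next step of this class computed alike: add the class's median to the barrier at B3LYP-D3(BJ)/def2-SVP and allow for 0.6 kcal/mol: in eight of ten or more of these steps the sum lay that near the barrier at B3LYP-D3(BJ)/def2-TZVP. For this step the sum is 4.7 kcal/mol and the barrier at B3LYP-D3(BJ)/def2-TZVP 5.4 kcal/mol: 0.7 kcal/mol apart, outside the allowance; with nothing added the two barriers lie 2.1 kcal/mol apart; this step is itself among the 308 steps counted.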